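The reactant `[H]/N=[C:4]1/CC[C:7](O)([C:8]#N)[O:6]1` is a five-membered ring in which the ring oxygen O6 joins two carbons of different kind. C7 carries a hydroxyl group, the cyano group through C8, and O6. C4 is doubly bonded to an exocyclic nitrogen that bears a hydrogen, and singly bonded to O6. Two methylene groups close the ring between C4 and C7. The product `[H]/N=[C:4](/CC[C:7](O)=[O:6])[C:8]#N` is an open chain: C7 has become the carbon of a carboxylic acid group, and C4 now holds the cyano group beside its imine nitrogen.

Setting the two drawings side by side gives the list of changes. C4-C8 forms. C7-C8 breaks. C4-O6 breaks, which opens the ring. C7-O6 rises to a double bond. The four atoms C4, O6, C7 and C8 make up the four-membered ring of reacting atoms at the saddle point.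

From the structures alone, the forecaster reasoned that the hydroxyl group and the ring oxygen on C7 should assist the departure of the cyano carbon by building the carbonyl group. It reasoned that this carbonyl formation would be what pushes O6 off C4. The forecaster concluded that C7-C8 should be further along than C4-O6 at the transition state, with C7-C8 expected to be well stretched and C4-O6 expected to be only partly broken. For the energy, the forecaster pictured a cramped four-membered arrangement with separated charge, and it reasoned that the absence of any solvent should leave that charge unsupported, so that the barrier would be high.

What does the geometry of the saddle point look like? The calculation gives lengths of 2.55 Å for C4-C8 and 2.52 Å for C7-C8 and 1.85 Å for C4-O6 at the transition state. On the breaking carbon-carbon bond: the forecast of 2.10 Å for C7-C8 came out 0.42 Å too short. On the breaking carbon-oxygen bond: the forecast of 1.90 Å for C4-O6 came out 0.05 Å too long, which counts as a hit.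

Distances say where the atoms are; how far the bonding has changed is a separate question. For what comes next, the charges are IAO charges and the bond orders are of Wiberg's kind, in the IAO basis, at B3LYP-D3(BJ)/def2-SVP on the data set's geometries. On the cyano group's two contacts, C7-C8 has made 88% of its change in bond order at the transition state, and C4-C8 has made 12% of its change in bond order. The calculation gives a C7-C8 bond order of 0.12 and a C4-C8 bond order of 0.13. For the ring-opening bond, C4-O6 has made 60% of its change in bond order. The comparison of the two breaking bonds rests on the bond orders: the bond order of C7-C8 at the transition state, 0.12, is smaller than that of C4-O6, 0.40. On these two bonds: the blind forecast that C7-C8 would be further along than C4-O6 at the transition state holds: at the transition state, C4-O6 is less advanced than C7-C8. The carbonyl side of the change appears as a C7-O6 bond order of 1.46 at the transition state.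

Where does the charge sit in this arrangement? The calculation assigns a charge of -0.40 e on C8 and a charge of 0.58 e on C7. Averaged over the bonds, the three forming and breaking bonds have made 54% of their change in bond order on average, and this is a central transition state.

The remaining questions concern energy, and a convention is needed: energies are given in electronic energy at B3LYP-D3/TZVP in the gas phase, unless something else is named, and a barrier is counted from the reactant as the data set optimised it on its own. The RGD1 data set reports no path followed from this saddle point at a DFT level; it assigned the saddle point to this reaction with a trained classifier; the energies, at B3LYP-D3/TZVP, are the set's own, and the bond orders and charges are ours, at B3LYP-D3(BJ)/def2-SVP on the set's geometries. How high is the climb? The calculation gives a barrier of 54.3 kcal/mol in electronic energy at B3LYP-D3/TZVP in the gas phase (above the reactant as the data set optimised it on its own). On the barrier: the blind forecast of 39.0 kcal/mol for the barrier in electronic energy at B3LYP-D3/TZVP in the gas phase (above the reactant as the data set optimised it on its own) came out 15.3 kcal/mol too low. For the two sides of the step, the calculation gives a reaction energy in electronic energy at B3LYP-D3/TZVP in the gas phase (between the molecules of the two sides, each as the data set optimised it on its own) that comes to -14.4 kcal/mol. The way back, from the open-chain acid to the ring, has a 68.8 kcal/mol reverse barrier in electronic energy at B3LYP-D3/TZVP in the gas phase (above the product as the data set optimised it on its own).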